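`[N:6]1([CH3:8])[CH2:1][CH2:2][CH:4]([N:7](C([C@@H]2c3c(N(C2)S(=O)(=O)c2ccc4OCCOc4c2)cccc3)=O)C)[CH2:3][CH2:5]1`

The molecule is built from a chain of ring systems. An indoline, a benzene ring fused to a saturated nitrogen ring, carries a sulfonyl group on its ring nitrogen. That sulfur is bonded to the aromatic ring of a benzodioxane, a benzene ring fused to a ring closed by an oxygen, ethylene, oxygen bridge. The saturated indoline carbon bonded to the benzene ring carries an amide carbonyl. The amide nitrogen N7 bears a methyl group and is bonded to C4 of a piperidine ring, whose ring nitrogen N6 bears the methyl group C8. With labels, the structure is `[N:6]1([CH3:8])[CH2:1][CH2:2][CH:4]([N:7](C([C@@H]2c3c(N(C2)S(=O)(=O)c2ccc4OCCOc4c2)cccc3)=O)C)[CH2:3][CH2:5]1`. The moving part is the piperidine ring itself, read around as C5-C3-C4-C2-C1-N6, with N6 bonded back to C5. In this ring C4 stands opposite N6, and the amide with everything beyond it rides on C4. The step is a piperidine ring moving out of its chair. N7 on C4 is equatorial and C8 on N6 is equatorial in the starting chair. Behind the energies and geometries stands a neural network potential, OrbMol v2.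

The forecaster took the familiar cost of a saturated ring leaving its chair as the baseline, reasoning that the crossing eclipsed several ring bonds and that the twist-boat end kept part of this torsional strain. It judged that N6 eased the crossing a little, as the nitrogen carried one fewer substituent and fewer eclipsing contacts arose around it. The methyl C8 seemed likely to keep pointing outward, taking an intermediate position at little cost, while N6 adjusted its geometry slightly. For the amide on C4 it foresaw a small penalty, as the moving ring shifted C2 and C3 and worsened the contacts between ring hydrogens and the amide substituents. It treated the folded sulfonyl indoline and benzodioxane portions as roughly neutral, touching the piperidine about as well in the chair as in the twist form. On these grounds it settled on a moderate barrier, with the end lying somewhat below the crossing.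

The potential imitates ωB97M-V/def2-TZVPD. A chair lies at the start and a boat-like form at the end. At the saddle point the ring's puckering amplitude comes to 0.61 Å; it is 0.59 Å in the chair and 0.74 Å in the boat-like form. The neighbours of N6 are C1, C5 and C8. The sum of the three bond angles at N6 moves from about 330° through 347° at the saddle point to about 340°. Gas-phase electronic energy is meant, measured from the starting minimum. The path from the start crosses a 12.8 kcal/mol barrier. The path was followed from one initial conformer. The end lies 8.3 kcal/mol above the start. The boat-like form sits behind a barrier of 4.5 kcal/mol for the way back. The forecast can now be scored. On the barrier the forecaster said 10.5 kcal/mol, which is 2.3 kcal/mol too low. On the end minus the start the forecaster named 5.8 kcal/mol, which is 2.5 kcal/mol too low. This is the first leg of a ring inversion; the way on to the other chair was not computed.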